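The forecaster thought first of a cyano group that would leave one carbon for its neighbour while a small ring closed beside it. The reactant is `C/[CH:5]=[C:4](\O)[C:3](=O)[C:2]#N`. The product is `C[C@@H:5]1[C:3](=O)[C@@:4]1(O)[C:2]#N`. In the reactant C4 bears the hydroxyl group and is drawn with a double bond to C5, the carbon that carries the methyl group. C3 is the carbonyl carbon, and the cyano carbon C2 is attached to it. In the product C3, C4 and C5 make up a ring of three carbons, and both the hydroxyl group and the cyano group stand on C4. Read from the drawings, C4-C2 forms, C3-C5 forms, C3-C2 breaks, and C4-C5 drops to a single bond. The reacting atoms C2, C3, C4 and C5 form a ring of four atoms at the transition state.

The forecaster reasoned that the cyano group should be a poor migrating group. It reasoned that a three-membered ring with a carbonyl carbon in it would place the product above the reactant in energy. The forecaster argued that a step of this kind should have a transition state resembling the product, so it expected a late one. The forecaster pictured C3-C2 as largely broken there, and it pictured C3-C5 as a stretched single bond. For both distances it guessed the same value. On the barrier, the forecaster reasoned that the cost of breaking a carbon-carbon bond would be only partly repaid by the forming bonds. It expected the cost of the small ring to be felt at the transition state as well, so that the barrier should be high.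

The geometry of the saddle point comes next. The calculation gives lengths of 1.93 Å for C4-C2 and 1.67 Å for C3-C5 and 1.71 Å for C3-C2 at the transition state. Of the two bonds at C3, C3-C2 at the transition state, 1.71 Å, is longer than C3-C5, 1.67 Å. How much bonding goes with these distances is a matter of bond orders, and here charges are IAO charges and bond orders are Wiberg bond orders in the IAO basis, at B3LYP-D3(BJ)/def2-SVP on the data set's geometries. The calculation gives a C4-C2 bond order of 0.37 at the transition state, a C3-C5 bond order of 0.69 and a C3-C2 bond order of 0.58. For the fourth changing bond the calculation gives a C4-C5 bond order of 1.04. On how far each forming or breaking bond has come: C4-C2 has made 35% of its change in bond order, C3-C5 has made 70% of its change in bond order, and C3-C2 has made 44% of its change in bond order. On the two forming bonds: C3-C5 is further along than C4-C2 at the transition state. On the two bonds at the carbonyl carbon: at the transition state, C3-C5 is further along than C3-C2. Over all three, the three forming and breaking bonds have made 50% of their change in bond order on average at the transition state. The charges at the saddle point show C3 with a charge of 0.30 e and C5 with a charge of -0.14 e.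

The energies need a convention: what follows is electronic energy at B3LYP-D3/TZVP in the gas phase wherever nothing else is named, with each barrier counted from the reactant as the data set optimised it on its own. Bond orders and charges are ours, at B3LYP-D3(BJ)/def2-SVP on the geometries of the RGD1 data set; the energies are that set's own, at B3LYP-D3/TZVP; the set assigned the saddle point to this reaction with a trained classifier, and it reports no path followed from it at a DFT level. For the forward direction the calculation gives a barrier of 95.2 kcal/mol in electronic energy at B3LYP-D3/TZVP in the gas phase (above the reactant as the data set optimised it on its own). Between the two sides it gives a 33.1 kcal/mol reaction energy in electronic energy at B3LYP-D3/TZVP in the gas phase (between the molecules of the two sides, each as the data set optimised it on its own). For the way back the calculation gives a reverse barrier in electronic energy at B3LYP-D3/TZVP in the gas phase (above the product as the data set optimised it on its own) that comes to 62.1 kcal/mol.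

The verdicts can now be taken item by item. On the ring-closing bond: the blind forecast of 2.05 Å for C3-C5 at the transition state came out 0.38 Å too long. On the bond to the cyano carbon: the forecast of 2.05 Å for C3-C2 came out 0.34 Å too long. On the position of the transition state: the blind forecast that the transition state would be late does not hold: this is a central transition state. On the barrier: the blind forecast of 45.0 kcal/mol for the barrier in electronic energy at B3LYP-D3/TZVP in the gas phase (above the reactant as the data set optimised it on its own) came out 50.2 kcal/mol too low.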